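`[Cl:9][C:3][Cl:7].CC(C)(c1ccc(C#N)cc1)[C:5]#[CH:6]>>CC(C)(c1ccc(C#N)cc1)[C:5]1=[CH:6][C:3]1([Cl:9])[Cl:7]`

`[Cl:9][C:3][Cl:7].COC(=O)OC(C)(C)[C:5]#[CH:6]>>COC(=O)OC(C)(C)[C:5]1=[CH:6][C:3]1([Cl:9])[Cl:7]`

One class holds both reactions shown: taken from left to right as drawn, either one is an addition of a singlet carbene to an alkyne (a cyclopropene forms).

One group is swapped between these two reactions: a 4-cyanophenyl group in the 4-cyanophenyl member, a methoxycarbonyloxy group in the methoxycarbonyloxy member. On the left-hand side of each stand two molecules: the carbene, which is C3 with its two chlorine atoms Cl7 and Cl9, and a terminal alkyne, with hydrogen on C6 and a substituted carbon on C5. On the right-hand side of each stands one molecule, a cyclopropene whose ring is made of C3, C5 and C6. In both members two bonds form: C3-C6 and C3-C5. Between C6 and C5 the left-hand side has a triple bond and the right-hand side a double bond. Every pair of atoms bonded on the left is still bonded on the right. The changed group stands one atom away from C5: on both sides of each reaction, C5 is bonded to a carbon that carries two methyl groups, and that carbon carries the changed group. In the 4-cyanophenyl member the group is attached there through a benzene ring carbon, and the cyano group stands at the opposite ring position. In the methoxycarbonyloxy member the group is attached there through an oxygen atom, and that oxygen is joined to a carbonyl carbon, which carries a methoxy group.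

A difference of 1.0 kcal/mol or less is too close to call; above that, the lower reaction energy is the more negative or less positive one; either member's reaction energy is a difference between the separate, relaxed molecules of the two sides: right-hand side less left-hand side; the structures of reactants and products were optimised once, in the gas phase, and both media use them; the four reaction energies are electronic energies, computed at B3LYP-D3(BJ)/def2-SVP.

The 4-cyanophenyl member's reaction energy in the gas phase amounts to -74.2 kcal/mol, the methoxycarbonyloxy member's to -75.6 kcal/mol; the two differ by 1.4 kcal/mol, with the methoxycarbonyloxy member the lower.

For the reaction energy in a conductor-like polarizable continuum model of toluene the calculation returns -74.1 kcal/mol for the 4-cyanophenyl member and -74.9 kcal/mol for the methoxycarbonyloxy member; neither is named as the lower, since 0.8 kcal/mol is too close to call.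

Subtracting the 4-cyanophenyl member's reaction energy from the methoxycarbonyloxy member's gives the energy of a formal exchange: the methoxycarbonyloxy member's reaction forwards, the 4-cyanophenyl member's backwards.

The shifts from the gas phase to the conductor-like model of toluene are +0.1 kcal/mol (the 4-cyanophenyl member) and +0.7 kcal/mol (the methoxycarbonyloxy member); the difference reads -1.4 kcal/mol in the gas phase and -0.8 kcal/mol in the conductor-like model of toluene and so changes by 0.6 kcal/mol.

For 249 counted pairs from 147 reactions of the class, a pair's difference changes by a median of 0.2 kcal/mol, against 0.3 kcal/mol for a reaction energy alone, both as sizes; in eight pairs out of ten the change is 0.4 kcal/mol or less; ranking is possible in the gas phase for 101 pairs: in the conductor-like model of toluene the ranking comes out the same in 82, opposite in none, too close to call in 19; the pairs counted for the class include this pair.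

In the case of one more pair from this class, the difference in the gas phase is kept as the estimate in the conductor-like model of toluene, with 0.4 kcal/mol either way covering eight cases out of ten; of the 101 ranked pairs the ranking survives in 82; a difference changes by 0.2 kcal/mol in the median, a reaction energy on its own shifts by 0.3 kcal/mol: more, though not twice as much; agreement between the two settings is counted; the accuracy of the continuum model is a separate matter.

Held against that rule, this pair's difference changes by 0.6 kcal/mol, outside the rule's 0.4 kcal/mol; the ranking that can be given in the gas phase, with the methoxycarbonyloxy member lower, is too close to call in the conductor-like model of toluene.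

How often such an estimate holds was counted on some computed cases of the class; for further cases it may hold less often.

The gas-phase reaction energies are better taken from ωB97M-V/def2-TZVP, which on the same geometries gives -68.0 kcal/mol for the 4-cyanophenyl member and -69.2 kcal/mol for the methoxycarbonyloxy member.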